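The reactant `C=[C:8]([CH:6]=[CH2:5])[C:2]1([NH2:7])CN1` is built around C2, a carbon of a three-membered ring that holds two carbons and one nitrogen. Besides its two ring neighbours, C2 bears the amino nitrogen N7, to which H7 is attached, and the carbon C8. C8 belongs to a branched diene unit: it carries an unlabelled terminal methylene group through a double bond, and it is joined by a single bond to C6, which in turn is doubly bonded to the terminal methylene carbon C5. Read from H7 through N7, C2, C8 and C6 to C5, the reacting atoms make a chain of six, and a contact of C5 with H7 closes that chain into a ring of six atoms at the transition state.

The products are `C=[C:8]=[CH:6][CH3:5]` and `[H]/[N:7]=[C:2]1/CN1`. A comparison with the reactant gives the list of changes. C5-H7 forms, turning the methylene end into a methyl group. N7-H7 breaks. C2-C8 breaks, and the molecule is thereby divided into two fragments. C2-N7 rises to a double bond, which leaves an imine on the intact three-membered ring. C6-C8 rises to a double bond, so that C8 now holds two cumulated double bonds, and C6-C5 drops to a single bond.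

Several things are open. Does the hydrogen move in the same stage in which the carbon skeleton is divided? Where on the path does the transition state lie? How far have the three forming and breaking bonds come there? How high is the barrier?

Two conventions are needed for the answers: bond orders are Wiberg bond orders in the IAO basis and charges are IAO charges, and what follows is electronic energy at B3LYP-D3(BJ)/def2-SVP in the gas phase wherever nothing else is named, with each barrier counted from the minimum at the reactant end of the path.

On the shape of the path the calculation gives that the path has a single stage. The place to look near the reactant end is the distance from H7 to C5, alongside the amino bond to hydrogen and the bond that joins the ring to the diene unit. There the calculation gives that at 4% of the stretch of the path in which the bonds change the electronic energy at B3LYP-D3(BJ)/def2-SVP in the gas phase is 21.7 kcal/mol above the minimum at the reactant end of the path, with C5-H7 at 2.03 Å (bond order 0.03), N7-H7 at 1.02 Å (0.88), C2-C8 at 1.69 Å (0.87).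

The next thing to locate is the top of the profile. According to the calculation, the transition state comes at 53% of the stretch of the path in which the bonds change, and judged by how far the bond changes have come, the transition state is central. For the two bonds to hydrogen, N7-H7 and C5-H7 are about equally far along at the transition state. For the skeleton bond and the amino bond to hydrogen, at the transition state, C2-C8 and N7-H7 are about equally far along.

For the height of this point the calculation gives a barrier of 67.3 kcal/mol in electronic energy above the minimum at the reactant end of the path at B3LYP-D3(BJ)/def2-SVP in the gas phase. The second level, applied to the same geometries, gives a barrier of 74.9 kcal/mol in electronic energy above the minimum at the reactant end of the path at ωB97M-V/def2-TZVP//B3LYP-D3(BJ)/def2-SVP in the gas phase.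

What remains is the product end, where the new methyl group and the gap between the two fragments are the things to inspect; the calculation gives that at 96% of the stretch of the path in which the bonds change the electronic energy at B3LYP-D3(BJ)/def2-SVP in the gas phase is 49.2 kcal/mol above the minimum at the reactant end of the path, with C5-H7 at 1.10 Å (bond order 0.87), N7-H7 at 1.92 Å (0.06), C2-C8 at 2.57 Å (0.05).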